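`CCc1ccc[c:5]([O:7]/[C:2](C)=[N:1]/C)c1`

C5-N1 has to be made and C5-O7 has to be broken in `CCc1ccc[c:5]([O:7]/[C:2](C)=[N:1]/C)c1>>CCc1ccc[c:5]([N:1](C)[C:2](C)=[O:7])c1`. As drawn, from left to right, this step is a Chapman rearrangement.

Start with the molecule on the left, an aryl imidate. Its benzene ring has six carbons, and two of them carry substituents. C5 carries O7, and an ethyl group stands on the ring carbon meta to C5. The other four ring carbons each bear a hydrogen. O7 is a bridging oxygen with two single bonds, one to C5 and one to C2. C2 has three partners: a methyl group, O7 through that single bond, and N1 through a double bond. N1 carries a methyl group of its own and has no bond to the ring. No formal charge appears anywhere in the drawing. Both sides hold the same atoms, so nothing is added and nothing is lost.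

Now the changes, four bonds in all. C5-O7 breaks. C5-N1 forms. O7-C2 rises to a double bond. C2-N1 drops to a single bond. Note for later: the ethyl group and both methyl groups take no part in this list, and each one stands on the same atom on both sides.

The molecule on the right is a tertiary amide, and the new feature is the link between ring and nitrogen. N1 now bears three carbons: C5 of the ring, C2 and its methyl group. O7 is now a carbonyl oxygen bound to C2 alone, and C2 is the carbonyl carbon of an acetyl group on N1.

Counted from the reactant at its lowest located minimum; in this class one molecule passes through the saddle point; all at B3LYP-D3(BJ)/def2-SVP in the gas phase, the geometries and harmonic frequencies too. Vibrations keep half a quantum each even at absolute zero: the zero-point energy; its change on the way to the saddle point goes into the barrier. A correction of -1.6 kcal/mol leads from 41.0 kcal/mol in electronic energy to 39.4 kcal/mol with zero-point energy. 127 reactions counted for the class: a median correction of -1.7 kcal/mol, four in five between -1.9 kcal/mol and -1.4 kcal/mol. What to try on a further reaction of the class: take off 1.7 kcal/mol, allow a margin of 0.3 kcal/mol; at least four cases in five stayed inside that. Here: 39.3 kcal/mol with the median correction, 39.4 kcal/mol by the calculation: 0.1 kcal/mol apart, inside the margin.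

How often such an estimate holds was counted on some computed cases of the class; for further cases it may hold less often.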